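The ring of reacting atoms at the saddle point has five members, and the reaction as drawn names them: `CC(C)/[CH:8]=[S+:2]/[O-:3].CNC(=O)[CH:6]=[CH2:4]>>CNC(=O)[C@@H:6]1[O:3][S:2][C@@H:8](C(C)C)[CH2:4]1`. Going round it, the atoms are C8, S2, O3, C6 and C4, and C4 closes back onto C8.

What does each partner bring to that ring? One partner brings a chain of three atoms. C8 carries the isopropyl group and a hydrogen and is doubly bonded to S2; S2 has a positive formal charge and is singly bonded to O3, which has a negative formal charge. The other partner brings two atoms, the carbon-carbon double bond C4-C6. C4 is a methylene end, and C6 carries a hydrogen and the amide carbonyl group, whose nitrogen bears a methyl group and a hydrogen.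

Which ends meet? As drawn, C8 joins the methylene end C4, and O3 joins C6, the carbon bearing the amide group. So two bonds form, and the new bonds are C8-C4 and O3-C6. C8-S2 drops to a single bond, and C4-C6 drops to a single bond. S2-O3 is drawn as a single bond on both sides of the reaction.

What stands at the end? The product is a saturated five-membered ring in which S2 is bonded to O3 and C8, and it carries no formal charges. The amide group stays on C6 and the isopropyl group stays on C8. C6 and C8 are both stereocentres in the product as drawn.

What shape does the saddle point take? The transition state is exo, with the five reacting atoms in its ring, and the amide carbonyl group is s-cis to the reacting double bond C4-C6.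

How high is the barrier of this step?

No structure was relaxed in a solvent: each number there rests on single points at the gas-phase geometries and is set against the gas phase; energies are electronic, at B3LYP-D3(BJ)/def2-SVP, the barrier counted from the complex of the two partners; 0.5 kcal/mol or less counts as about the same. For this saddle point the calculation finds a barrier of 14.7 kcal/mol in the gas phase.

For acetonitrile, the conductor-like model lowers the barrier by 0.6 kcal/mol; SMD lowers it by 1.1 kcal/mol. For toluene, the conductor-like model lowers the barrier by 0.3 kcal/mol; SMD lowers it by 0.6 kcal/mol: the first counts as about the same as in the gas phase. Acetonitrile and toluene leave the barrier about where the other does, 0.3 kcal/mol apart, both in the conductor-like model.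

Charges are IAO charges. The labelled atoms are C8, S2 and O3 of the one partner and C4 and C6 of the other, and at them C8-C4 and O3-C6 form, and C8-S2 and C4-C6 each drop to a single bond. At the transition state the labelled atoms bear 0.44 e less charge, signs aside, than at the reactant end of the path. Of every 100 steps computed alike whose labelled atoms bear over 0.10 e less charge, signs aside, at the transition state, acetonitrile in the conductor-like model lowers the barrier in 31, leaves it about the same in 35 and raises it in 34: this step is one of the 31 with the lower barrier; in SMD acetonitrile lowers this step's barrier. The def2-SVP basis is too small for the bonds of oxidised sulfur. This step's gas-phase barrier is better taken from ωB97M-V/def2-TZVP, which on the same geometries gives 22.7 kcal/mol.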